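In `COC[NH2+:5][BH3-:9].C/[CH:8]=[N:1]/C>>COC[NH:5][BH2:9].C[CH2:8][NH:1]C`, N5 carries a methoxymethyl group and two hydrogens, H5 among them, and is bonded to B9, which holds three hydrogens, H9 among them. N5 bears the formal positive charge and B9 the formal negative one. In the other reactant, C8 carries a methyl group and one hydrogen, N1 carries a methyl group, and a double bond joins C8 and N1. The step drawn here, read from left to right, is a transfer of two hydrogens from an amine borane to an imine. H5-N5 breaks and B9-H9 breaks, and C8-N1 drops to a single bond. The new bonds are H5-N1 and H9-C8: N1 now bears a hydrogen and C8 bears two, while N5 has one hydrogen and B9 two, and neither carries a formal charge. The geometries come from B3LYP-D3(BJ)/def2-SVP; the barriers, electronic energies in the gas phase, count from the separated molecules. Between B3LYP/def2-SVP and B3LYP-D3(BJ)/def2-SVP this step's barrier moves by -7.8 kcal/mol: from 14.4 kcal/mol to 6.6 kcal/mol. The moves of 122 steps computed alike in its class have the median -7.3 kcal/mol; the middle eight tenths reach from -8.3 kcal/mol to -5.9 kcal/mol: this step lies inside that span. The B3LYP-D3(BJ)/def2-SVP barrier of a next step computed alike is estimated from its B3LYP/def2-SVP barrier by adding the class's median, and 1.4 kcal/mol is the allowance: eight of ten or more of the counted steps lay inside. If nothing is added, this step's barrier at B3LYP/def2-SVP is 7.8 kcal/mol off the one at B3LYP-D3(BJ)/def2-SVP; after the median is added the sum, 7.1 kcal/mol, stands 0.5 kcal/mol away, within the allowance. This step is itself among the 122 steps counted. This step's barrier is better taken from ωB97M-V/def2-TZVP, which on the same geometries gives 14.2 kcal/mol.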